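`CCOC(=O)[C:7]1=[CH:5][CH:9]=[CH:1][C@@:2]1(C)[C:8](=O)OC`

The bond to be made is C8-C7 and the bond to be broken is C8-C2, between atoms labelled in the reaction as drawn: `CCOC(=O)[C:7]1=[CH:5][CH:9]=[CH:1][C@@:2]1(C)[C:8](=O)OC>>CCOC(=O)[C@:7]1([C:8](=O)OC)[CH:5]=[CH:9][CH:1]=[C:2]1C`. As drawn, from left to right, this step is a [1,5]-sigmatropic shift of an acyl group around a cyclopentadiene ring. Both sides hold the same atoms, so the step is an isomerisation with one reactant and one product. The reactant is a cyclopentadiene whose five-membered carbon ring runs C7, C5, C9, C1, C2 and back to C7. Two ring double bonds are drawn, one between C7 and C5 and one between C9 and C1, and C2 is the one saturated ring carbon. C2 is a quaternary stereocentre that carries a methyl group and a methoxycarbonyl group, and the carbonyl carbon of that group is C8. C7 carries an ethoxycarbonyl group, and C5, C9 and C1 each carry one hydrogen. C7 and C2 are neighbours in the ring, so the migrating acyl carbon C8 passes between adjacent ring atoms, keeping its carbonyl oxygen and its methoxy group. Four bonds of the ring change order in the same step. C7-C5 drops to a single bond, and C9-C1 drops to a single bond. C2-C1 rises to a double bond, and C5-C9 rises to a double bond. The product is again a cyclopentadiene, now with C7 as its saturated ring carbon and stereocentre, bearing both the ethoxycarbonyl group and the methoxycarbonyl group, while C2 is a doubly bonded ring carbon bearing the methyl group. Electronic energies in the gas phase, barriers from the reactant at its lowest located minimum; both levels on geometries from B3LYP-D3(BJ)/def2-SVP. This step's barrier reads 34.4 kcal/mol at M06-2X/def2-TZVP and 35.7 kcal/mol at ωB97M-V/def2-TZVP, a move by +1.3 kcal/mol. In its class, 60 steps computed alike, the same change comes to +1.5 kcal/mol in the median and to between +1.1 kcal/mol and +1.9 kcal/mol in eight of ten: this step lies inside that span. Add the class's median to a barrier at M06-2X/def2-TZVP: in eight of ten or more of these steps the sum lay within 0.4 kcal/mol of the barrier at ωB97M-V/def2-TZVP; on a next step of the class allow for as much. On this step itself 34.4 kcal/mol with the median added gives 35.9 kcal/mol, 0.2 kcal/mol from the 35.7 kcal/mol at ωB97M-V/def2-TZVP: within that allowance.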